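Which groups sit on the reacting atoms of `O=C1CC[N+:1](=[CH2:7])[N-:6]1.C[C:8]#[C:4]c1ccccc1Cl>>C[C:8]1=[C:4](c2ccccc2Cl)[N:6]2C(=O)CC[N:1]2[CH2:7]1`? C7 is a methylene end, double-bonded to N1, which bears the formal plus charge. N6 bears the formal minus charge and is bonded to N1 and to the carbonyl carbon of the ring. On the other partner, C8 carries a methyl group and C4 a chlorinated phenyl ring, with the chlorine next to the point of attachment.

What happens to these atoms? Two bonds form, C7-C8 and N6-C4. In the product, C7-N1 is drawn as a single bond and C8-C4 as a double bond. The step drawn here, read from left to right, is a 1,3-dipolar cycloaddition of an azomethine imine to an alkyne.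

What might one foresee from the structures alone? The forecaster pictured a dipole of moderate reactivity, with its charge spread onto the carbonyl oxygen. It reasoned that the linear alkyne must bend, which should make the barrier exceed that of a comparable alkene. The chlorine near C4 and the methyl group on C8 should each add to the cost. The forecaster reasoned that two new single bonds and a double bond would replace a triple bond and a charged dipole, and that this exchange would release much energy. The loss of charge separation should add to that. The forecaster judged that the bicyclic ring and the two groups on the new double bond would take a little back.

How high is the barrier? What follows is electronic energy at ωB97M-V/def2-TZVP on geometries from B3LYP-D3(BJ)/def2-SVP in the gas phase, with each barrier counted from the separated molecules, wherever nothing else is named. The calculation gives a barrier of 8.8 kcal/mol at ωB97M-V/def2-TZVP//B3LYP-D3(BJ)/def2-SVP in the gas phase, in electronic energy, above the separated molecules. The blind forecast of 21.0 kcal/mol for the barrier in electronic energy above the separated molecules at ωB97M-V/def2-TZVP//B3LYP-D3(BJ)/def2-SVP in the gas phase turned out 12.2 kcal/mol too high.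

From where else can the climb start? The two partners also form a complex, which is the minimum at the reactant end of the path. From that zero the calculation finds a barrier of 17.7 kcal/mol at ωB97M-V/def2-TZVP//B3LYP-D3(BJ)/def2-SVP in the gas phase, in electronic energy, above the complex of the two partners. On the geometry's own level, counted from the complex of the two partners the barrier in electronic energy at B3LYP-D3(BJ)/def2-SVP in the gas phase is 11.6 kcal/mol higher than counted from the separated molecules. One caution: in a basis of this size each partner borrows the other's basis functions once the two are close, which lowers the complex and the transition state by a few kcal/mol against the separated molecules (basis-set superposition).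

What do other levels make of the same structures? Keeping the structures of the saddle point and of the minima on both sides as B3LYP-D3(BJ)/def2-SVP gave them, the barrier in electronic energy above the separated molecules in the gas phase is 2.1 kcal/mol at B3LYP-D3(BJ)/def2-SVP, 14.9 kcal/mol at B3LYP/6-31G(d), 6.5 kcal/mol at M06-2X/6-31G(d), 6.5 kcal/mol at PBE0-D3(BJ)/def2-TZVP and 8.8 kcal/mol at ωB97M-V/def2-TZVP.

Each level can then be held against the one that supplied the geometries. Set against B3LYP-D3(BJ)/def2-SVP, B3LYP/6-31G(d)//B3LYP-D3(BJ)/def2-SVP raises the barrier, counted from the separated molecules, by 12.8 kcal/mol; both barriers are in electronic energy in the gas phase. Next, set against B3LYP-D3(BJ)/def2-SVP, M06-2X/6-31G(d)//B3LYP-D3(BJ)/def2-SVP raises the barrier, counted from the separated molecules, by 4.4 kcal/mol; both barriers are in electronic energy in the gas phase. Then, set against B3LYP-D3(BJ)/def2-SVP, PBE0-D3(BJ)/def2-TZVP//B3LYP-D3(BJ)/def2-SVP raises the barrier, counted from the separated molecules, by 4.4 kcal/mol; both barriers are in electronic energy in the gas phase.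

Where does the step lead? The two sides differ by a -56.1 kcal/mol reaction energy at ωB97M-V/def2-TZVP//B3LYP-D3(BJ)/def2-SVP in the gas phase, in electronic energy, between the separate, relaxed molecules of the two sides. The blind forecast of -52.0 kcal/mol for the reaction energy in electronic energy between the separate, relaxed molecules of the two sides at ωB97M-V/def2-TZVP//B3LYP-D3(BJ)/def2-SVP in the gas phase turned out 4.1 kcal/mol too high. The path spans a -46.8 kcal/mol reaction energy at ωB97M-V/def2-TZVP//B3LYP-D3(BJ)/def2-SVP in the gas phase, in electronic energy, between the minima at the two ends of the path. The geometry's own level gives a -44.5 kcal/mol reaction energy at B3LYP-D3(BJ)/def2-SVP in the gas phase, in electronic energy, between the minima at the two ends of the path.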